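I look at `O=[C:7]1[CH:2]=[C:4](c2cccnc2)[CH2:1]1>>O=[C:7]=[CH:2][C:4](c1cccnc1)=[CH2:1]` and start with the bonds. C7-C1 breaks. No bond forms as drawn. C7-C2 rises to a double bond. C4-C1 rises to a double bond. C2-C4 drops to a single bond. C7 keeps its oxygen and ends up doubly bonded to that oxygen and to C2. C1 ends as a methylene end on C4. The four-membered ring is gone in the product, and the six-membered ring with its nitrogen stays on C4. The atoms are the same on both sides, so one molecule goes to one molecule, with no partner.

The step drawn here, read from left to right, is an electrocyclic ring opening of a cyclobutenone to a vinylketene.

Now my questions. How high is the barrier of this step? In which kind of energy do I quote it? From which point do I count it? This one saddle point carries several numbers, and I want them in order.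

I fix a convention now. Unless something else is named, an energy here is an electronic energy at ωB97M-V/def2-TZVP on geometries from B3LYP-D3(BJ)/def2-SVP in the gas phase, and a barrier is counted from the reactant at its lowest located minimum.

My route is settled: bare electronic energy, zero-point energy, enthalpy, free energy, low modes, standard state. For the bare climb I write down a barrier above the reactant at its lowest located minimum, in electronic energy at ωB97M-V/def2-TZVP//B3LYP-D3(BJ)/def2-SVP in the gas phase that comes to 27.6 kcal/mol.

Next on my route I have a barrier above the reactant at its lowest located minimum, in electronic energy with zero-point energy at ωB97M-V/def2-TZVP//B3LYP-D3(BJ)/def2-SVP in the gas phase that comes to 26.0 kcal/mol.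

After that I note a barrier above the reactant at its lowest located minimum, in enthalpy at ωB97M-V/def2-TZVP//B3LYP-D3(BJ)/def2-SVP in the gas phase that comes to 26.0 kcal/mol.

The calculation then arrives at a barrier above the reactant at its lowest located minimum, in free energy (harmonic, 1 atm) at ωB97M-V/def2-TZVP//B3LYP-D3(BJ)/def2-SVP in the gas phase that comes to 26.0 kcal/mol. I want the size of that shift as well. The barrier, counted from the reactant at its lowest located minimum, falls by 1.6 kcal/mol when free energy (harmonic, 1 atm) takes the place of electronic energy at B3LYP-D3(BJ)/def2-SVP in the gas phase.

Now the low modes. The treatment after Grimme gives each vibration an entropy between that of a harmonic oscillator and that of a free rotor, the softer the vibration the closer to the rotor, while zero-point energy and enthalpy stay harmonic. With that treatment I record a barrier above the reactant at its lowest located minimum, in free energy (low modes after Grimme, 1 atm) at ωB97M-V/def2-TZVP//B3LYP-D3(BJ)/def2-SVP in the gas phase that comes to 26.0 kcal/mol.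

The standard state is the last item on my route. With harmonic modes I record a barrier above the reactant at its lowest located minimum, in free energy (harmonic, 1 M) at ωB97M-V/def2-TZVP//B3LYP-D3(BJ)/def2-SVP in the gas phase that comes to 26.0 kcal/mol. With the low modes treated as above I record a barrier above the reactant at its lowest located minimum, in free energy (low modes after Grimme, 1 M) at ωB97M-V/def2-TZVP//B3LYP-D3(BJ)/def2-SVP in the gas phase that comes to 26.0 kcal/mol.

So far every count began at the reactant at its lowest located minimum. The minimum at the reactant end of the path is a starting point of its own. Counted from there, the calculation has a barrier above the minimum at the reactant end of the path, in electronic energy at ωB97M-V/def2-TZVP//B3LYP-D3(BJ)/def2-SVP in the gas phase that comes to 27.5 kcal/mol.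

Where does the step lead?

The step shows a reaction energy of 1.0 kcal/mol between the minima at the two ends of the path, in electronic energy at B3LYP-D3(BJ)/def2-SVP in the gas phase.

It also has a reaction energy of 1.8 kcal/mol between the minima at the two ends of the path, in electronic energy at ωB97M-V/def2-TZVP//B3LYP-D3(BJ)/def2-SVP in the gas phase.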